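What lay open to a forecaster was the drawing alone: the structures and the two bonds that change, with no computed energy or distance. The reaction as drawn is `C1[N:5]([C@@H](CNC(Oc2ccc(cc2)Br)=O)CC1)C(C)C.C[CH2:6][Br:1]>>CC(C)[N@@+:5]1([CH2:6]C)CCC[C@@H]1CNC(=O)Oc1ccc(Br)cc1.[Br-:1]`. The substrate holds a five-membered nitrogen ring with an isopropyl group on the nitrogen. The ring carbon next to that nitrogen carries a side chain with a carbamate group and a bromophenyl ring. The bromoethane offers a methylene carbon, C6, which carries Br1 and a methyl group. N5-C6 forms and C6-Br1 breaks. The products are an ammonium cation and a bromide anion. In kind, the step is a displacement of halide from an alkyl halide by a tertiary amine.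

The forecaster reasoned that a neutral pair giving two ions would separate charge strongly. It expected that separation to cost energy. It also expected a stretched C6-Br1 at the transition state. The forecaster judged that the tied-back ring should expose the lone pair of N5 somewhat. It expected the isopropyl group and the ring substituent to obstruct the ethyl group at N5. The methyl group on C6 should add to that obstruction. That hindrance should raise the barrier and should keep N5-C6 longer than in an unhindered case. The forecaster argued that the carbamate nitrogen-hydrogen bond could reach the departing bromide. Such a contact should lower the barrier as Br1 gains charge. The polar carbamate group should also help the developing ion pair. The forecaster concluded that these effects would partly offset each other in the barrier.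

The source of both geometries and energies is the neural network potential OrbMol v2. The scale is gas-phase electronic energy, from the complex of the two partners, if nothing else is said. The calculation arrives at a 30.6 kcal/mol barrier. The blind forecast of 24.0 kcal/mol for the barrier ended up 6.6 kcal/mol too low. The barrier belongs to one initial conformer.

Now the geometry of the saddle point. Around C6 the optimised structure shows N5-C6-Br1 at 157° at the transition state. GFN2-xTB provided the Wiberg bond orders and the charges. Both changing bonds appear in the computed structure, with N5-C6 with a bond order of 0.37 in the transition state and C6-Br1 with a bond order of 0.50.

For the breaking bond, the computed distances are C6-Br1 at 1.95 Å at the path's start and C6-Br1 at 2.57 Å at the saddle point. The forecast of 2.55 Å for C6-Br1 was 0.02 Å too short. The forming bond comes in at N5-C6 at 1.51 Å at the product end and N5-C6 at 2.00 Å at the saddle point. The forecast of 2.08 Å for N5-C6 came out 0.08 Å too long. The potential was fitted to ωB97M-V/def2-TZVPD.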